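`COC(=O)O[C:8]1=[C:1](C)[CH2:9]S[CH2:7]1>>COC(=O)O[c:8]1[c:1](C)[cH:9]s[cH:7]1.[H][H]`

`COC(=O)c1ccc([C:8]2=[C:1](C)[CH2:9]S[CH2:7]2)cc1>>COC(=O)c1ccc(-[c:8]2[c:1](C)[cH:9]s[cH:7]2)cc1.[H][H]`

The two reactions drawn here belong to one class: read from left to right, each is a loss of dihydrogen from a five-membered ring (a 1,4-elimination across the ring).

The two structures differ in one group, the substituent on C8. In the methoxycarbonyloxy member this group is joined to C8 through an oxygen atom, and that oxygen is bonded to a carbonyl carbon bearing a methoxy group. In the 4-(methoxycarbonyl)phenyl member C8 is bonded directly to a carbon of a benzene ring, and the ring carbon opposite that attachment point carries a methyl ester group. The rest of the two reactants is identical. Each is a dihydrothiophene, a five-membered ring of one sulfur atom and four carbon atoms. The sulfur is bonded to the methylene carbons C7 and C9; C7 is bonded to C8, C9 is bonded to C1, and C1 and C8 share the ring double bond. C1 bears a methyl group. In both reactions the H9-H7 bond forms, while the H9-C9 bond and the C7-H7 bond break. Within the ring, the C9-C1 bond rises to a double bond, the C8-C7 bond rises to a double bond and the C1-C8 bond drops to a single bond. The changed group sits on C8, an atom with no drawn bond forming or breaking, next to C7, which loses H7. The products are dihydrogen and a thiophene in which C1 and C8 keep their substituents, while C7 and C9 each keep one hydrogen.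

Gaps of 1.0 kcal/mol or less are left uncalled; all barriers here are electronic energies in the gas phase; both members' barriers are counted from the reactant at its lowest located minimum; no structure is optimised anew for either level: the geometries are those of B3LYP-D3(BJ)/def2-SVP. At M06-2X/def2-TZVP, the methoxycarbonyloxy member has a barrier of 66.5 kcal/mol and the 4-(methoxycarbonyl)phenyl member one of 63.7 kcal/mol: the two lie 2.8 kcal/mol apart, and the 4-(methoxycarbonyl)phenyl member has the lower barrier. The methoxycarbonyloxy member's barrier stands at 65.5 kcal/mol and the 4-(methoxycarbonyl)phenyl member's at 62.7 kcal/mol at ωB97M-V/def2-TZVP; the 4-(methoxycarbonyl)phenyl member's is the lower by 2.8 kcal/mol. The change from M06-2X/def2-TZVP to ωB97M-V/def2-TZVP moves the methoxycarbonyloxy member's barrier by -1.0 kcal/mol and the 4-(methoxycarbonyl)phenyl member's by -1.0 kcal/mol; the gap, the 4-(methoxycarbonyl)phenyl member's barrier less the methoxycarbonyloxy member's, stays at -2.8 kcal/mol: unchanged to the tenth. With 250 pairs of 218 reactions of this class counted, barriers move by 1.1 kcal/mol in the median, gaps by 0.1 kcal/mol, each taken without its sign; in eight of ten pairs the gap moves by 0.2 kcal/mol at most; 94 of the pairs have a gap that is called at M06-2X/def2-TZVP: at ωB97M-V/def2-TZVP the order is kept in 82 of these, turned round in none and too close to call in 12; this pair is one of those counted. Turning to a further pair of the class, the gap at ωB97M-V/def2-TZVP is estimated as the gap at M06-2X/def2-TZVP, plus or minus 0.2 kcal/mol in eight cases of ten; against a gap's 0.1 kcal/mol, a barrier's own median move is 1.1 kcal/mol: twice as much or more; what is counted is what the change of level does to a pair's gap, not the error of either level. Here the gap moves by 0.0 kcal/mol, which is within the allowance of 0.2 kcal/mol; the order of the two holds, with the 4-(methoxycarbonyl)phenyl member the lower at M06-2X/def2-TZVP as at ωB97M-V/def2-TZVP.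

How often such an estimate holds was counted on some computed cases of the class; for further cases it may hold less often.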